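Exam question: follow the step `[CH:8]#[N+:7][CH2-:9].FC(F)[C:1]1=[CH:3]CCC1>>FC(F)[C@@:1]12CCC[C@@H:3]1[CH:8]=[N:7][CH2:9]2` from its reactant end to its product end, and state where the transition state lies and how high the barrier stands.

The answer starts at the reactant end, with `[CH:8]#[N+:7][CH2-:9]` and `FC(F)[C:1]1=[CH:3]CCC1` as the two partners and every bond as drawn on the left. In the first partner, C8 carries one hydrogen and is joined to N7 by a triple bond. N7 carries a positive formal charge, and C9 is a methylene end with a negative formal charge, joined to N7 by a single bond. The second partner is a five-membered ring with one double bond and a difluoromethyl group on it. That double bond joins C1 and C3: C1 bears the difluoromethyl group and C3 bears one hydrogen. The first partner brings its two end carbons, C8 and C9, with N7 between them; the second brings C1 and C3.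

Reading across the drawing, two bonds form: C8-C3 and C9-C1. C3-C1 drops to a single bond. On the right stands `FC(F)[C@@:1]12CCC[C@@H:3]1[CH:8]=[N:7][CH2:9]2`, in which C8, N7, C9, C1 and C3 make up a new ring that shares C1 and C3 with the old one. N7 is joined to C8 by a double bond there, and the formal charges are gone. The difluoromethyl group stays on C1, and C8, C3 and C9 keep their hydrogens. As drawn, from left to right, this step is a 1,3-dipolar cycloaddition of a nitrile ylide to an alkene.

Two things remain open: where the transition state lies on the path, and how high the barrier stands. Bond orders are Wiberg bond orders in the IAO basis and charges are IAO charges. Unless something else is named, an energy here is an electronic energy at B3LYP-D3(BJ)/def2-SVP in the gas phase and a barrier is counted from the complex of the two partners. Along the path the bonds change in one stage.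

The pairs to watch along the path are C8 with C3 and C9 with C1. In the calculation, 26% of the way along the stretch of the path in which the bonds change, the electronic energy at B3LYP-D3(BJ)/def2-SVP in the gas phase lies 8.9 kcal/mol above the complex of the two partners; C8-C3 measures 2.48 Å (bond order 0.18), C9-C1 measures 2.60 Å (0.14).

Where does the transition state lie? 33% of the stretch of the path in which the bonds change lies before the transition state.

How high is the barrier? The calculation finds a barrier that comes to 9.4 kcal/mol above the complex of the two partners, in electronic energy at B3LYP-D3(BJ)/def2-SVP in the gas phase. Beside it stands a barrier that comes to 10.9 kcal/mol above the complex of the two partners, in electronic energy at ωB97M-V/def2-TZVP//B3LYP-D3(BJ)/def2-SVP in the gas phase.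

How far have the two forming bonds changed by then? The two forming bonds have made 23% of their change in bond order at the transition state, on average: by that measure (under 40% early, over 60% late) it is early; where it lies on the way, in per cent of the stretch, is another measure.

Past the transition state, the pairs to read are again C8 with C3 and C9 with C1. On the computed path, 97% of the way along the stretch of the path in which the bonds change, the electronic energy at B3LYP-D3(BJ)/def2-SVP in the gas phase lies 50.3 kcal/mol below the complex of the two partners; C8-C3 measures 1.62 Å (bond order 0.95), C9-C1 measures 1.79 Å (0.88). From the point at 97% of that stretch the energy has 15.8 kcal/mol yet to fall to the minimum at the product end of the path. In the calculation the step has a reaction energy of -66.1 kcal/mol between the minima at the two ends of the path, in electronic energy at B3LYP-D3(BJ)/def2-SVP in the gas phase. On the same geometries the more reliable ωB97M-V/def2-TZVP gives this step a reaction energy of -73.9 kcal/mol.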